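How far can the median barrier of a class stand in for the barrier of one reaction that belongs to it? The way to find out is to take one case, read its bonds off the drawings, and set the estimate beside the calculation.

What does the case look like? The reactant is `C[C@H:6]([OH:7])[C:5](O)(O)[NH:3]O` and the product is `C[C@@H:6]([NH:3]O)[C:5](O)(O)[OH:7]`. C6 carries a methyl group and the hydroxyl oxygen O7. Its neighbour C5 carries two further hydroxyl groups and the nitrogen N3, which bears a hydroxyl group of its own. In the product O7 sits on C5 and N3 sits on C6, so the two substituents have changed places across the carbon-carbon bond.

Which bonds does that exchange touch? C6-N3 forms and C5-O7 forms. C6-O7 breaks and C5-N3 breaks. At the transition state the reacting atoms C6, O7, C5 and N3 make a ring of four atoms.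

To which group of reactions does this belong, and over which reactions are its numbers counted? What makes these reactions one class: C6-N3 and C5-O7 form, and C6-O7 and C5-N3 break; one reactant molecule; the RGD1 data set, computed anew at B3LYP-D3(BJ)/def2-SVP. Nothing else is shared by rule. The numbers of the class are counted over the 52 reactions of this class from the RGD1 data set that we have computed anew, each with a path of our own that joins its two ends.

An energy is now needed, and its convention comes with it: what follows is electronic energy at ωB97M-V/def2-TZVP on geometries from B3LYP-D3(BJ)/def2-SVP in the gas phase wherever nothing else is named, with each barrier counted from the minimum at the reactant end of the path.

What does the group offer as an anchor? Its statistics give a median barrier of the class of 80.5 kcal/mol in electronic energy above the minimum at the reactant end of the path. Toward the bottom of the spread stands a 10th-percentile barrier of the class of 74.3 kcal/mol.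

What follows for the case in hand? As for the barrier, the class card's estimate of 80.3 kcal/mol for the barrier in electronic energy above the minimum at the reactant end of the path at ωB97M-V/def2-TZVP//B3LYP-D3(BJ)/def2-SVP in the gas phase, made without this reaction, came out 5.0 kcal/mol too low. How good is such an estimate when it is tried on the reactions counted above? The test yields a mean absolute error of 4.8 kcal/mol for the card's own estimate of the barrier in electronic energy (the median of the other members), each member left out in turn. On the same test, for 31% of the members the left-out estimate lies within two kcal/mol of the calculated barrier.

What are the reaction's own energies? The calculation finds a barrier of 85.3 kcal/mol in electronic energy above the minimum at the reactant end of the path at ωB97M-V/def2-TZVP//B3LYP-D3(BJ)/def2-SVP in the gas phase. From one end of the path to the other there is a reaction energy of -6.1 kcal/mol in electronic energy between the minima at the two ends of the path at ωB97M-V/def2-TZVP//B3LYP-D3(BJ)/def2-SVP in the gas phase.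

Do the lengths at the saddle point lend themselves to the same treatment? The optimised saddle point of this reaction has lengths of 2.20 Å for C6-N3 and 2.02 Å for C5-O7 and 1.83 Å for C6-O7 and 2.49 Å for C5-N3 at the transition state.

How do the two breaking bonds stand in the group? For the carbon-oxygen bond the spread runs from a 10th-percentile C6-O7 length of 1.88 Å at the transition states of the class to a 90th-percentile C6-O7 length of 2.44 Å. For the carbon-nitrogen bond there is a 10th-percentile C5-N3 length of 1.59 Å.

What did the estimates say for the breaking bonds of this reaction? For one of them, the class card's estimate of 2.32 Å for C6-O7 at the transition state, made without this reaction, came out 0.49 Å too long. For its partner, the class card's estimate of 1.68 Å for C5-N3 at the transition state, made without this reaction, came out 0.81 Å too short.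

And for the forming bonds? On the nitrogen side, the class card's estimate of 1.69 Å for C6-N3 at the transition state, made without this reaction, came out 0.51 Å too short. On the oxygen side, the class card's estimate of 2.27 Å for C5-O7 at the transition state, made without this reaction, came out 0.25 Å too long.

How far has each bond changed at this geometry? A convention is needed here too: bond orders are Wiberg bond orders in the IAO basis, at B3LYP-D3(BJ)/def2-SVP. Between the two breaking bonds, C5-N3 is further along than C6-O7 at the transition state. For the two bonds of the nitrogen, at the transition state, C5-N3 is further along than C6-N3. For the two bonds of O7, C6-O7 is further along than C5-O7 at the transition state. Where on the path does this geometry lie? By the calculation, the saddle point is central.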